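Look at the reaction as drawn, and begin with what sits on the ring at the left: `O=[N+]([O-])c1cccc([C@H:4]2[CH:2]=[CH:8][CH2:3][S@@:9](=O)[O:7]2)c1>>O=[N+]([O-])c1cccc(/[CH:4]=[CH:2]/[CH:8]=[CH2:3])c1.O=[S:9]=[O:7]`. The ring has six atoms: C4, C2, C8, C3, S9 and O7, in that sequence around it. What stands on C4? One hydrogen and an aryl ring, and that aryl ring carries a nitro group in the meta position. C4 is also bonded to the ring oxygen O7 and to C2, which is one end of the ring's double bond, C2 to C8. What stands at the other end of that double bond? C3, a methylene carbon, and it is bonded to S9. The sulfur bears a second oxygen outside the ring, and that bond is double on both sides of the arrow.

Now read the right-hand side. What do you find there? Two molecules: a diene with the aryl ring on C4, and sulfur dioxide, which holds S9 and O7. C3-S9 and C4-O7 are the two links between the four-carbon chain and the sulfur unit, so both break. What becomes of the chain? C2-C4 rises to a double bond, C3-C8 rises to a double bond, and C8-C2 drops to a single bond. O7-S9 rises to a double bond, so the sulfur ends with two double bonds to oxygen. Count around the ring and you see that every one of its six bonds changes. C4 and S9 are both drawn as stereocentres at the left, and neither is one at the right. The product draws the double bond between C4 and C2 as trans. The transition state in the calculation is endo, and at it the reacting atoms form a ring of six atoms.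

Energies are electronic, at B3LYP-D3(BJ)/def2-SVP; the barrier is counted from the minimum at the reactant end of the path; each number in a solvent rests on single points at the gas-phase geometries and is set against the gas phase; 0.5 kcal/mol or less counts as about the same. The calculation gives the step a barrier of 17.2 kcal/mol in the gas phase. Acetonitrile lowers the barrier by 0.7 kcal/mol in the conductor-like model and lowers it by 0.6 kcal/mol in SMD. Toluene lowers the barrier by 0.4 kcal/mol in the conductor-like model and lowers it by 0.2 kcal/mol in SMD: both count as about the same as in the gas phase. Acetonitrile and toluene leave the barrier about where the other does, 0.3 kcal/mol apart, both in the conductor-like model. Charges are IAO charges. The labelled atoms are, as drawn, the ring carbons C2, C3, C4 and C8, the sulfur S9 and the ring oxygen O7; at them C3-S9 and C4-O7 break, C3-C8, C2-C4 and O7-S9 rise to double bonds, and C8-C2 drops to a single bond. The labelled atoms bear about as much charge, whatever its sign, at the transition state as at the reactant end of the path. Take 100 steps computed alike whose labelled atoms bear about as much charge, signs aside, at the transition state: acetonitrile in the conductor-like model lowers the barrier in 46 of them, leaves it about the same in 36 and raises it in 18; this step is among the 46 with the lower barrier; in SMD acetonitrile lowers this step's barrier.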